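Picture what the forecaster had in front of it: the structures, the bonds that change, the level and the medium, and no number of the calculation. You get the same view: `C(=O)(c1ccc(C#N)cc1)Nc1[c:2]([O-:5])c(=O)/c1=N\[C@@H](C(C)(C)C)C.c1(F)ccc(cc1)[CH2:8][Br:4]>>c1cc(F)ccc1[CH2:8][O:5][c:2]1c(=O)/c(=N\[C@H](C)C(C)(C)C)c1NC(c1ccc(C#N)cc1)=O.[Br-:4]`

As drawn, the step is a substitution of halide by an aryloxide.

Read the drawing with me. In the substrate, O5 carries the negative charge and sits on C2 of the ring. In the fluorobenzyl bromide, C8 is the methylene carbon, bonded to Br4 and to the fluorinated ring. O5-C8 forms, C8-Br4 breaks, and bromide appears as the anion on the right.

What can you reason from that alone? The forecaster reasoned that the charged oxygen and the polar halide should attract each other strongly. It reasoned that joining two molecules should cost a good deal of free energy. The forecaster judged O5 a poor nucleophile for an oxyanion, on the mistaken premise that its charge should be spread over the ring carbonyl, the imine nitrogen and the amide; of these, resonance carries the charge only to the imine nitrogen. On that premise, it expected the cyanobenzoyl group to pull that charge further away. The forecaster thought that a large anion would give less electrostatic help than a compact alkoxide. The forecaster concluded that attraction and joining cost would balance to give its figure for the barrier.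

And the geometry? The forecaster pictured a benzylic transition state with both partial bonds long. It reasoned that a weak nucleophile should leave bromide departure well advanced when the oxygen bond forms. It expected that C8-Br4 would be clearly stretched, and that O5-C8 would stay well above a normal ether bond.

Now to the calculation.

OrbMol v2 (a neural network potential) provided both geometries and energies.

The scale is gas-phase free energy (low modes after Grimme, at 298 K and 1 atm), from the separated molecules, save where noted.

How do the two sides compare? The step carries a 15.0 kcal/mol reaction energy between the separated, relaxed molecules of the two sides. And how high is the climb? The computation shows an 18.7 kcal/mol barrier. The blind forecast of 14.0 kcal/mol for the barrier ended up 4.7 kcal/mol too low. The path started from a single initial conformer.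

Next, what does the transition state look like? Charges and Wiberg bond orders are those of GFN2-xTB. There you find an O5-C8 bond order of 0.39 at the saddle, beside a C8-Br4 bond order of 0.34 and a C2-O5 bond order of 1.37. Turn to the partners: the substrate has given up charge at the saddle point, and the fluorobenzyl bromide has taken up charge at the transition state.

What of the lengths? For the forming bond you set O5-C8 measuring 1.45 Å at the product end beside an O5-C8 separation of 1.90 Å at the transition state. The guess of 2.00 Å for O5-C8 came out 0.10 Å too long. On the bromine side, C8-Br4 measuring 1.97 Å at the start of the path stands against C8-Br4 measuring 2.66 Å in the transition state. The guess of 2.35 Å for C8-Br4 proved 0.31 Å too short. The potential imitates ωB97M-V/def2-TZVPD. The uphill reaction energy belongs to the gas phase, where nothing solvates the small halide ion; in a polar solvent such an alkylation as a rule runs downhill.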